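Two bonds have to be made in `CC(=O)[C:6]#[N+:3][O-:4].CC(C)(C)[C:9]#[CH:7]>>CC(=O)[c:6]1[n:3][o:4][c:9](C(C)(C)C)[cH:7]1`: C6-C7 and O4-C9. None has to be broken outright. C6-N3 is a triple bond on the left and drops to a double bond in the ring on the right, and C7-C9 drops from a triple to a double bond as well.

Which atoms carry these bonds? One reactant, `CC(=O)[C:6]#[N+:3][O-:4]`, is a nitrile oxide: C6 bears the acetyl group and is joined to N3, N3 bears a formal positive charge, and O4 at the end of the chain bears a formal negative charge. The other reactant, `[CH:7]#[C:9]C(C)(C)C`, is an alkyne with a terminal carbon C7 that bears one hydrogen, and an inner carbon C9 that bears the tert-butyl group.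

Which end of the alkyne meets which end of the chain? The product `CC(=O)[c:6]1[cH:7][c:9](C(C)(C)C)[o:4][n:3]1` settles it. C6 is bonded to C7, the carbon with the hydrogen, and O4 is bonded to C9, the carbon with the tert-butyl group. The acetyl group and the tert-butyl group stand on the two ring neighbours of C7.

What ring comes of this? The chain of three atoms and the alkyne's two carbons close a five-membered ring, an isoxazole, in which N3 and O4 stay bonded to each other. The product is drawn with no formal charges. The carbonyl of the acetyl group and the tert-butyl group stay as drawn.

What stands between the two sides? At the saddle point the reacting atoms C6, N3, O4, C9 and C7 form a ring of five atoms.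

How high is the barrier to this ring closure?

Each number in a solvent rests on single points at the gas-phase geometries, in electronic energy at B3LYP-D3(BJ)/def2-SVP, and is set against the gas phase; the barrier is counted from the complex of the two partners; up to 0.5 kcal/mol counts as about the same.

The calculation gives the step a barrier of 10.8 kcal/mol in the gas phase.

For acetonitrile, the conductor-like model raises the barrier by 1.2 kcal/mol; SMD raises it by 1.6 kcal/mol.

For toluene, the conductor-like model raises the barrier by 0.6 kcal/mol; SMD raises it by 0.9 kcal/mol.

Of the two solvents in the conductor-like model, acetonitrile gives the higher barrier, by 0.6 kcal/mol.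

Charges are IAO charges.

The labelled atoms are C6, N3 and O4 of the nitrile oxide and C7 and C9 of the alkyne, where C6-C7 and O4-C9 form and C6-N3 and C7-C9 drop to double bonds.

At the transition state the labelled atoms bear 0.18 e less charge, signs aside, than at the reactant end of the path.

Of every 100 steps computed alike whose labelled atoms bear over 0.10 e less charge, signs aside, at the transition state, acetonitrile in the conductor-like model lowers the barrier in 31, leaves it about the same in 38 and raises it in 31: this step is one of the 31 with the higher barrier; in SMD acetonitrile raises this step's barrier.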